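Let us put the step on the board: `C[Se@:8](=[O:9])[C:4]1(C)CC[CH2:7]1>>C[Se:8][OH:9].C[C:4]1=[CH:7]CC1`. The selenium atom Se8 carries a methyl group, a doubly bonded oxygen O9 and the ring carbon C4. C4 bears a methyl group of its own, and its ring neighbour C7 is a methylene carbon that carries H7. The ring as drawn has four carbon atoms. On the right-hand side, O9 holds the former H7, Se8 keeps its methyl group, and the ring carries a double bond between C4 and C7.

As drawn, from left to right, this step is a selenoxide syn elimination.

Reading across the arrow, H7-O9 forms, H7-C7 breaks and C4-Se8 breaks, Se8-O9 drops to a single bond, and C7-C4 rises to a double bond. The saddle point and the minima on both sides were optimised at B3LYP-D3(BJ)/def2-SVP. The other levels on our board are single points on those geometries. What does each level give for the barrier? What does each give for the reaction energy? And how large is the shift from the geometry's own level?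

The setting, unless another is named: electronic energy, B3LYP-D3(BJ)/def2-SVP, the gas phase, with a barrier measured from the reactant at its lowest located minimum.

For the structures as optimised, the calculation gives a barrier that comes to 20.8 kcal/mol above the reactant at its lowest located minimum, in electronic energy at B3LYP-D3(BJ)/def2-SVP in the gas phase. Next to it stands a reaction energy that comes to 6.4 kcal/mol between the separate, relaxed molecules of the two sides, in electronic energy at B3LYP-D3(BJ)/def2-SVP in the gas phase.

Now we keep those structures and change the level, and we take B3LYP/6-31G(d) next. This single point yields a barrier that comes to 22.3 kcal/mol above the reactant at its lowest located minimum, in electronic energy at B3LYP/6-31G(d)//B3LYP-D3(BJ)/def2-SVP in the gas phase. For the two sides of the arrow we read a reaction energy that comes to 0.3 kcal/mol between the separate, relaxed molecules of the two sides, in electronic energy at B3LYP/6-31G(d)//B3LYP-D3(BJ)/def2-SVP in the gas phase. In the computed energies, going from B3LYP-D3(BJ)/def2-SVP to B3LYP/6-31G(d)//B3LYP-D3(BJ)/def2-SVP, in electronic energy in the gas phase, raises the barrier, counted from the reactant at its lowest located minimum, by 1.5 kcal/mol.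

One more single point remains, again on the same structures. Here the calculation has a barrier that comes to 26.3 kcal/mol above the reactant at its lowest located minimum, in electronic energy at ωB97X-D/def2-SVP//B3LYP-D3(BJ)/def2-SVP in the gas phase. Across the arrow we write down a reaction energy that comes to 6.0 kcal/mol between the separate, relaxed molecules of the two sides, in electronic energy at ωB97X-D/def2-SVP//B3LYP-D3(BJ)/def2-SVP in the gas phase. And for the shift on this saddle point, going from B3LYP-D3(BJ)/def2-SVP to ωB97X-D/def2-SVP//B3LYP-D3(BJ)/def2-SVP, in electronic energy in the gas phase, raises the barrier, counted from the reactant at its lowest located minimum, by 5.5 kcal/mol.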